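`C[C@@:8]1(c2ccncc2)[CH2:5][C:6](=O)[O:7]1`

On the ring of this lactone, C8 carries a methyl group and a pyridine ring, joined para to the pyridine nitrogen, and its neighbour C5 is a methylene: `C[C@@:8]1(c2ccncc2)[CH2:5][C:6](=O)[O:7]1>>C[C:8](c1ccncc1)=[O:7].O=[C:6]=[CH2:5]`. As drawn, from left to right, this step is a [2+2] cycloreversion of a beta-lactone to a ketene and a carbonyl compound.

The reactant `C[C@@:8]1(c2ccncc2)[CH2:5][C:6](=O)[O:7]1` has a four-membered ring of three carbons and one oxygen. C8 is bonded to C5, C5 to the carbonyl carbon C6, C6 to the ring oxygen O7, and O7 to C8. C6 also carries the carbonyl oxygen outside the ring. C8 is the stereocentre of the reactant, with O7, C5, the methyl group and the pyridine ring as its four partners. Two bonds break: C5-C8 and O7-C6. Each product takes two ring atoms: C8 and O7 go into the ketone, C5 and C6 into the ketene. C8-O7 rises to a double bond, which gives the methyl pyridyl ketone `C[C:8](=[O:7])c1ccncc1`, and its carbonyl carbon C8 has three partners and is no stereocentre. C5-C6 rises to a double bond, which gives the ketene `[CH2:5]=[C:6]=O`, with C5 as its methylene end and C6 double-bonded to C5 on one side and to the oxygen on the other.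

Only the level of the energy changes: the geometries are those of B3LYP-D3(BJ)/def2-SVP; all energies are electronic energies in the gas phase; a reaction energy is the difference between the separate, relaxed molecules of the two sides. This step's reaction energy reads 26.6 kcal/mol at B3LYP-D3(BJ)/def2-SVP and 21.0 kcal/mol at B3LYP-D3(BJ)/def2-TZVP: a shift of -5.6 kcal/mol. Among the 167 steps counted for this class, shifts run from -7.3 kcal/mol to -5.4 kcal/mol in eight cases of ten, with a median of -5.9 kcal/mol; among those counted, this step lies inside that span. With a further step of this class in hand, its reaction energy at B3LYP-D3(BJ)/def2-SVP less 5.9 kcal/mol stands for the one at B3LYP-D3(BJ)/def2-TZVP, with a margin of 1.4 kcal/mol, that span's farthest reach from its median; the margin tells how well the one level can stand in for the other in this class, not how accurate either is. This step by the rule: 26.6 kcal/mol less 5.9 kcal/mol comes to 20.7 kcal/mol, against 21.0 kcal/mol at B3LYP-D3(BJ)/def2-TZVP; 0.3 kcal/mol apart, inside the margin.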